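What could the forecaster see, and what not? It saw the structures, the bonds that change, the level and the medium, and it saw no number of the calculation. The step as drawn is `C[C:2]1(C)[N:8]=[N:6][C:3](OC(F)(F)F)(OC(F)(F)F)[O:7]1>>C[C-:2](C)[O+:7]=[C:3](OC(F)(F)F)OC(F)(F)F.[N:8]#[N:6]`. The step drawn here, read from left to right, is a loss of dinitrogen from a 2,5-dihydro-1,3,4-oxadiazole to a short-lived carbonyl ylide.

What can be read off the drawing? The reactant has a ring of five atoms. C2 carries two methyl groups. C3 carries two trifluoromethoxy groups and is joined to the ring oxygen O7, which links it to C2. Two bonds break, C3-N6 and N8-C2, and N6 and N8 leave as dinitrogen.

The forecaster reasoned that the two carbon termini would set the barrier by how well they stabilise the developing charges. It reasoned that C3 would draw on lone-pair donation from O7 as C3-N6 lengthens. The forecaster judged the trifluoromethoxy groups to be weak donors, and it expected a barrier raised by that weakness. C2 should take on carbanionic character that its methyl groups would stabilise poorly, so N8-C2 should lag. The forecaster expected C3-N6 to be considerably more stretched than N8-C2 at the transition state, and it pictured N8-C2 only modestly elongated from the reactant. With the bonds breaking unevenly, the transition state should sit roughly midway along the path.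

What has to be known now is the shape of the transition state itself. The optimised structure carries a single imaginary frequency of 183i cm-1. How long is the bond at C3 by then? The path starts with C3-N6 at 1.50 Å at the reactant end of the path and then has C3-N6 at 2.20 Å at the transition state. The forecast of 2.10 Å for C3-N6 came out 0.10 Å too short, which counts as a hit. And the bond at C2? The path starts with N8-C2 at 1.48 Å at the reactant end of the path and then has N8-C2 at 2.13 Å at the transition state. The forecast of 1.80 Å for N8-C2 came out 0.33 Å too short.

A length alone leaves open how much bond remains, and that needs a second measure. By bond order is meant the Wiberg bond order in the IAO basis, by charge the IAO charge, at B3LYP-D3(BJ)/def2-SVP. The calculation shows C3-N6 with a bond order of 0.30 at the transition state and N8-C2 with a bond order of 0.30. And the bonds between atoms that stay joined? Here the optimised structure has N6-N8 with a bond order of 2.62 and C2-O7 with a bond order of 1.19.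

How far along the way do the breaking bonds stand? C3-N6 has covered 68% of the way to its product bond order, and N8-C2 has covered 69% of the way to its product bond order. N8-C2 and C3-N6 are about equally far along at the transition state, with a synchronicity of 0.99 at the transition state. On average the two breaking bonds stand at 69% of their change in bond order at the transition state. The blind forecast that the transition state would be central does not hold: this is a late transition state. What of the motion across the barrier top? Of the stretching of the two breaking bonds in the imaginary mode, N8-C2 makes up 63%.

The energy remains, and it needs a stated convention. What follows is enthalpy at B3LYP-D3(BJ)/def2-TZVP on geometries from B3LYP-D3(BJ)/def2-SVP in the gas phase wherever nothing else is named, with each barrier counted from the reactant at its lowest located minimum. The two sides of the drawing stand apart by a reaction energy of 20.2 kcal/mol in enthalpy between the separate, relaxed molecules of the two sides at B3LYP-D3(BJ)/def2-TZVP//B3LYP-D3(BJ)/def2-SVP in the gas phase. Does the surrounding medium move the height? Going from the gas phase to the SMD (solvation model based on density) continuum model of acetonitrile at B3LYP-D3(BJ)/def2-SVP, in electronic energy, raises the barrier, counted from the reactant at its lowest located minimum, by 1.1 kcal/mol. Going from the gas phase to the SMD (solvation model based on density) continuum model of toluene at B3LYP-D3(BJ)/def2-SVP, in electronic energy, moves the barrier, counted from the reactant at its lowest located minimum, by 0.6 kcal/mol, which counts as about the same. How much depends on the functional and basis set chosen? The barrier in enthalpy above the reactant at its lowest located minimum in the gas phase, always with the saddle point and the minima on both sides as optimised at B3LYP-D3(BJ)/def2-SVP, comes to 28.2 kcal/mol at B3LYP-D3(BJ)/def2-SVP, 29.0 kcal/mol at B3LYP/6-31G(d), 34.0 kcal/mol at M06-2X/6-311+G(d,p), 35.1 kcal/mol at ωB97X-D/def2-TZVP and 25.2 kcal/mol at B3LYP-D3(BJ)/def2-TZVP. The blind forecast of 36.0 kcal/mol for the barrier in enthalpy above the reactant at its lowest located minimum at B3LYP-D3(BJ)/def2-TZVP//B3LYP-D3(BJ)/def2-SVP in the gas phase came out 10.8 kcal/mol too high.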